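The forecaster's first thought on the structures was to ask which atoms would join in a cycle. The structures are `C[S@:2](=O)[O:6][CH2:1][C:3]#[C:9]c1ccccc1>>C[S@:2](=O)(=[O:6])[C:9](c1ccccc1)=[C:3]=[CH2:1]`. As drawn, from left to right, this step is a [2,3] rearrangement of a propargyl sulfinate to an allenyl sulfone. The forecaster reasoned that five atoms would take part: the sulfur S2, its ester oxygen O6, the carbon C1 and the two alkyne carbons C3 and C9. The forecaster pictured the sulfur lone pair swinging onto C9 as C1-O6 stretched. It reasoned that the triple bond should slip to a cumulated pair of double bonds. It also reasoned that O6 should collapse to a second sulfonyl oxygen.

What would such a shift cost? The forecaster reasoned that the phenyl ring on C9 should conjugate with the incipient allene and trim the barrier. The forecaster guessed a definite figure for the barrier with that help counted in.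

Where should the saddle point sit? The forecaster reasoned that the driving force should be large since a sulfone would replace a sulfinate ester and a conjugated allene would replace what it mistook for an isolated alkyne, which is in fact already conjugated with the phenyl ring. It argued that so much driving force should pull the saddle point toward the reactant. It argued too that closing a new sulfur-carbon bond across the ring would keep it from being very close to that end. The forecaster concluded that the transition state would be central.

And the two bonds at that point? The forecaster reasoned that the carbon-oxygen bond should be partly broken. It expected the sulfur-carbon bond to be stretched well beyond its final length since that bond would be longer in its final state and more polarizable. It guessed a length for each.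

Each of these claims needs its number, and the energies need a common footing. Barriers are counted from the reactant at its lowest located minimum; unless something else is named they are given in electronic energy with zero-point energy, in the gas phase, at ωB97M-V/def2-TZVP//B3LYP-D3(BJ)/def2-SVP. What separates the two ends of the step? The calculation places between them a reaction energy of -11.1 kcal/mol in electronic energy with zero-point energy between the separate, relaxed molecules of the two sides at ωB97M-V/def2-TZVP//B3LYP-D3(BJ)/def2-SVP in the gas phase. How high is the pass on the way there? The climb comes out as a barrier in electronic energy with zero-point energy above the reactant at its lowest located minimum at ωB97M-V/def2-TZVP//B3LYP-D3(BJ)/def2-SVP in the gas phase that comes to 27.8 kcal/mol. The blind forecast of 25.0 kcal/mol for the barrier in electronic energy with zero-point energy above the reactant at its lowest located minimum at ωB97M-V/def2-TZVP//B3LYP-D3(BJ)/def2-SVP in the gas phase lies 2.8 kcal/mol under the calculated value.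

Next the geometry, one bond at a time, beginning with the bond that must break. In the optimised structures, a C1-O6 distance of 1.43 Å at the reactant end of the path gives way to a C1-O6 distance of 1.63 Å at the transition state. The forecast of 2.05 Å for C1-O6 is 0.42 Å longer than the calculated value. The bond that must form comes next. The path ends with a C9-S2 distance of 1.83 Å at the product end of the path and passes through a C9-S2 distance of 1.96 Å at the transition state. The forecast of 2.35 Å for C9-S2 is 0.39 Å longer than the calculated value.

Distances say where atoms stand, so what of the electrons? The bond orders are of Wiberg's kind, in the IAO basis and the charges are IAO charges, at B3LYP-D3(BJ)/def2-SVP. The drawing has C3-C1 rise to a double bond and O6-S2 rise to a double bond, and C9-C3 is drawn triple on one side and double on the other. At the saddle point the carbon chain shows a C3-C1 bond order of 1.25 at the transition state and a C9-C3 bond order of 1.98, and the sulfur-oxygen link shows an O6-S2 bond order of 0.88.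

Where does the charge go? For sulfur, compare S2 with a charge of 1.24 e at the reactant end of the path and S2 with a charge of 1.66 e at the transition state. For the oxygen, the pair is O6 with a charge of -0.57 e at the reactant end of the path and O6 with a charge of -0.65 e at the transition state. For the carbon that receives sulfur, the pair is C9 with a charge of -0.02 e at the reactant end of the path and C9 with a charge of -0.19 e at the transition state.

Is there a pause anywhere on the way? The path runs in one stage. How far have the two drawn changes come at the top? The optimised structure has a C9-S2 bond order of 0.59 at the transition state and a C1-O6 bond order of 0.67. C9-S2 stands at 82% of its change in bond order, and C1-O6 stands at 28% of its change in bond order. C9-S2 is further along than C1-O6 at the transition state. And the two bonds as a pair? The two forming and breaking bonds have made 55% of their change in bond order on average at the transition state. The blind forecast that the transition state would be central holds: the saddle point is central.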